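Let us put the step on the board and read it: `C1CC1[NH2+:4][BH3-:7].N#CC[N:6]=[CH2:3]>>C1CC1[NH:4][BH2:7].N#CC[NH:6][CH3:3]`. N4 carries the cyclopropyl ring, B7, H4 and one further hydrogen, and it bears a formal plus charge. B7 carries H7 and two further hydrogens, and it bears a formal minus charge. On the other molecule, N6 is double-bonded to C3, a methylene end, and the cyano group sits one carbon away from N6.

As drawn, from left to right, this step is a transfer of two hydrogens from an amine borane to an imine.

Reading the two sides, we see that B7-H7 breaks and H7-C3 forms, and that H4-N4 breaks and H4-N6 forms. C3-N6 drops to a single bond.

The forecaster reasoned that H7 was hydridic and that C3 was electrophilic. It reasoned that H4 was acidic and that N6 was basic. The forecaster thought the cyano group should help the hydride transfer, while it should also weaken the basicity of N6. The forecaster expected a net lowering of the barrier from this group. The forecaster expected the cost to come from one fairly synchronous move of both hydrogens, with a strong stretch of B7-H7. The forecaster reasoned that the change on the boron side should be roughly thermoneutral and that adding two hydrogens across C3-N6 should be strongly downhill.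

So how high is the climb? First we fix our terms: the level is ωB97M-V/def2-TZVP//B3LYP-D3(BJ)/def2-SVP in the gas phase, the energies are given in electronic energy and a barrier is counted from the separated molecules, unless something else is named. The calculation arrives at a barrier that comes to 7.4 kcal/mol in electronic energy above the separated molecules at ωB97M-V/def2-TZVP//B3LYP-D3(BJ)/def2-SVP in the gas phase. The blind forecast of 18.0 kcal/mol for the barrier in electronic energy above the separated molecules at ωB97M-V/def2-TZVP//B3LYP-D3(BJ)/def2-SVP in the gas phase turned out 10.6 kcal/mol too high.

Now we walk through the kinds of energy, one at a time. The zero-point term comes first, and with it we have a barrier that comes to 6.6 kcal/mol in electronic energy with zero-point energy above the separated molecules at ωB97M-V/def2-TZVP//B3LYP-D3(BJ)/def2-SVP in the gas phase. Going from electronic energy to electronic energy with zero-point energy at B3LYP-D3(BJ)/def2-SVP in the gas phase moves the barrier, counted from the separated molecules, by 0.8 kcal/mol: the two values count as about the same.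

Enthalpy is next on the board. The enthalpy of activation is the heat content of the saddle point minus that of the separated molecules, with zero-point energy, thermal energy and the pressure-volume term counted in. For this step we write down a barrier that comes to 5.9 kcal/mol in enthalpy above the separated molecules at ωB97M-V/def2-TZVP//B3LYP-D3(BJ)/def2-SVP in the gas phase. Going from electronic energy to enthalpy at B3LYP-D3(BJ)/def2-SVP in the gas phase lowers the barrier, counted from the separated molecules, by 1.5 kcal/mol.

On to free energy, where the computed saddle point stands at a barrier that comes to 19.1 kcal/mol in free energy (harmonic, 1 atm) above the separated molecules at ωB97M-V/def2-TZVP//B3LYP-D3(BJ)/def2-SVP in the gas phase. Going from electronic energy to free energy (harmonic, 1 atm) at B3LYP-D3(BJ)/def2-SVP in the gas phase raises the barrier, counted from the separated molecules, by 11.7 kcal/mol. Treating the low modes after Grimme gives a barrier that comes to 19.7 kcal/mol in free energy (low modes after Grimme, 1 atm) above the separated molecules at ωB97M-V/def2-TZVP//B3LYP-D3(BJ)/def2-SVP in the gas phase. Changing the standard state leaves us with a barrier that comes to 17.8 kcal/mol in free energy (low modes after Grimme, 1 M) above the separated molecules at ωB97M-V/def2-TZVP//B3LYP-D3(BJ)/def2-SVP in the gas phase. The harmonic treatment at that standard state shows a barrier that comes to 17.2 kcal/mol in free energy (harmonic, 1 M) above the separated molecules at ωB97M-V/def2-TZVP//B3LYP-D3(BJ)/def2-SVP in the gas phase.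

Where does the step lead? The path ends with a reaction energy that comes to -28.7 kcal/mol in electronic energy between the minima at the two ends of the path at ωB97M-V/def2-TZVP//B3LYP-D3(BJ)/def2-SVP in the gas phase. The geometry level has a reaction energy that comes to -28.5 kcal/mol in electronic energy between the minima at the two ends of the path at B3LYP-D3(BJ)/def2-SVP in the gas phase. The separate molecules show a reaction energy that comes to -33.8 kcal/mol in electronic energy between the separate, relaxed molecules of the two sides at ωB97M-V/def2-TZVP//B3LYP-D3(BJ)/def2-SVP in the gas phase. The blind forecast of -24.0 kcal/mol for the reaction energy in electronic energy between the separate, relaxed molecules of the two sides at ωB97M-V/def2-TZVP//B3LYP-D3(BJ)/def2-SVP in the gas phase turned out 9.8 kcal/mol too high.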